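Two bonds have to be made and two broken in `[CH3:9][OH:7].C[C@H](OC(C)(C)C)[CH:2]=[O:4]>>[CH2:9]=[O:7].C[C@H](OC(C)(C)C)[CH2:2][OH:4]`: H9-C2 and H7-O4 form, H9-C9 and O7-H7 break. H9 passes from C9 to C2, and H7 passes from O7 to O4. C9-O7 rises to a double bond, and C2-O4 drops to a single bond. The carbon next to C2 carries a methyl group and a tert-butoxy group, and none of the bonds of these groups stands among the four named above. As drawn, from left to right, this step is an uncatalysed transfer of two hydrogens from an alcohol to a carbonyl group.

The saddle point of this step and the minima on both sides were optimised at B3LYP-D3(BJ)/def2-SVP in the gas phase; each other level here is a single point on those structures. Two questions are open. How high does the saddle point stand above the separated molecules, and how far does that number differ from one level to the next? And what is the energy between the two sides of the reaction at each level?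

The level is B3LYP-D3(BJ)/def2-SVP in the gas phase, the energies are given in electronic energy and a barrier is counted from the separated molecules, unless something else is named. The calculation arrives at a barrier of 20.4 kcal/mol in electronic energy above the separated molecules at B3LYP-D3(BJ)/def2-SVP in the gas phase. Leaving out the dispersion term yields a barrier of 24.7 kcal/mol in electronic energy above the separated molecules at B3LYP/def2-SVP//B3LYP-D3(BJ)/def2-SVP in the gas phase. Of the two single points that share a functional, one comes out with a barrier of 28.6 kcal/mol in electronic energy above the separated molecules at M06-2X/6-311+G(d,p)//B3LYP-D3(BJ)/def2-SVP in the gas phase. The other basis set brings a barrier of 28.1 kcal/mol in electronic energy above the separated molecules at M06-2X/def2-TZVP//B3LYP-D3(BJ)/def2-SVP in the gas phase. The remaining single point returns a barrier of 28.7 kcal/mol in electronic energy above the separated molecules at ωB97X-D/6-311+G(d,p)//B3LYP-D3(BJ)/def2-SVP in the gas phase.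

Now the two sides of the reaction. The geometry's own level has a reaction energy that comes to 1.4 kcal/mol in electronic energy between the separate, relaxed molecules of the two sides at B3LYP-D3(BJ)/def2-SVP in the gas phase. Leaving out the dispersion term brings a reaction energy that comes to 2.2 kcal/mol in electronic energy between the separate, relaxed molecules of the two sides at B3LYP/def2-SVP//B3LYP-D3(BJ)/def2-SVP in the gas phase. The paired single points have a reaction energy that comes to 2.4 kcal/mol in electronic energy between the separate, relaxed molecules of the two sides at M06-2X/6-311+G(d,p)//B3LYP-D3(BJ)/def2-SVP in the gas phase and a reaction energy that comes to 2.8 kcal/mol in electronic energy between the separate, relaxed molecules of the two sides at M06-2X/def2-TZVP//B3LYP-D3(BJ)/def2-SVP in the gas phase. The remaining single point returns a reaction energy that comes to 2.7 kcal/mol in electronic energy between the separate, relaxed molecules of the two sides at ωB97X-D/6-311+G(d,p)//B3LYP-D3(BJ)/def2-SVP in the gas phase.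

How far does each barrier lie from that of the geometry's own level? Turning to the dispersion term, at B3LYP-D3(BJ)/def2-SVP, in electronic energy, the D3(BJ) dispersion term lowers the barrier, counted from the separated molecules, by 4.3 kcal/mol. For the paired single points, in electronic energy in the gas phase, the change from B3LYP-D3(BJ)/def2-SVP to M06-2X/6-311+G(d,p)//B3LYP-D3(BJ)/def2-SVP raises the barrier, counted from the separated molecules, by 8.2 kcal/mol. Then, with the other basis set, in electronic energy in the gas phase, the change from B3LYP-D3(BJ)/def2-SVP to M06-2X/def2-TZVP//B3LYP-D3(BJ)/def2-SVP raises the barrier, counted from the separated molecules, by 7.7 kcal/mol. Then, for the remaining single point, in electronic energy in the gas phase, the change from B3LYP-D3(BJ)/def2-SVP to ωB97X-D/6-311+G(d,p)//B3LYP-D3(BJ)/def2-SVP raises the barrier, counted from the separated molecules, by 8.3 kcal/mol.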